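In `C/[N:4]=[N+:3](\C)[N-:6]C(=O)C(F)(F)F.COC[C:9]#[CH:2]>>COC[C:9]1=[CH:2][N:4](C)[N:3](C)[N:6]1C(=O)C(F)(F)F`, a methyl group sits on N4, a second methyl group on N3 and a trifluoroacetyl group on N6, while a methoxymethyl group stands on C9 and a hydrogen on C2. As drawn, from left to right, this step is a 1,3-dipolar cycloaddition of an azimine to an alkyne. The azimine `C/[N:4]=[N+:3](\C)[N-:6]C(=O)C(F)(F)F` is an open chain of three nitrogen atoms in the sequence N4, N3, N6. N4-N3 is drawn as a double bond, the formal positive charge lies on the middle atom N3, and the formal negative charge lies on the chain end N6. The other chain end, N4, carries no formal charge. N6 is bonded to the carbonyl carbon of the acyl group, and that carbon is joined in turn to the carbon bearing three fluorine atoms. The alkyne `COC[C:9]#[CH:2]` has its triple bond at the end of the chain: C2 is the terminal carbon, and C9 is joined to a methylene group that leads through oxygen to a methyl group. The two ends of the azimine chain pair with the two alkyne carbons, so the terminal carbon C2 meets the methyl-bearing N4 and the substituted carbon C9 meets the acylated N6. N4-C2 forms, and N6-C9 forms in the same step. N4-N3 drops to a single bond, and C2-C9, a triple bond in the alkyne, is a double bond in the product. The product `COC[C:9]1=[CH:2][N:4](C)[N:3](C)[N:6]1C(=O)C(F)(F)F` is an uncharged five-membered ring of three nitrogen and two carbon atoms, in which C2 still bears its hydrogen and C9 its methoxymethyl group. The geometries come from B3LYP-D3(BJ)/def2-SVP; the barriers, electronic energies in the gas phase, count from the separated molecules. 12.3 kcal/mol at B3LYP/def2-SVP, 3.5 kcal/mol at B3LYP-D3(BJ)/def2-SVP: this step's barrier moves by -8.8 kcal/mol between the two. The class's own record, 255 steps computed alike: a median move of -8.8 kcal/mol, eight of ten from -10.2 kcal/mol to -7.4 kcal/mol: this step lies inside that span. A next step of this class computed alike: its barrier at B3LYP/def2-SVP plus the class's median, give or take 1.4 kcal/mol, is what to expect at B3LYP-D3(BJ)/def2-SVP: it held in eight of ten or more of these steps. Tried on this step: 3.5 kcal/mol expected, 3.5 kcal/mol found at B3LYP-D3(BJ)/def2-SVP: off by 0.0 kcal/mol, inside the allowance.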